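Notes to self on this one, starting with the groups at the reacting atoms, straight off the drawing: `O=[S:5]1(=O)[CH2:2][CH:8]=[CH:10][C:1](c2cccnc2)=[CH:3][CH2:4]1>>O=[S:5]=O.c1cncc(/[C:1](=[CH:10]/[CH:8]=[CH2:2])[CH:3]=[CH2:4])c1`.

As drawn, from left to right, this step is a cheletropic loss of sulfur dioxide from a 2,7-dihydrothiepine 1,1-dioxide to a hexa-1,3,5-triene whose middle double bond is cis along the chain.

S5 carries two oxo groups and sits between two methylene carbons, C2 and C4. Each of these two carbons bears two hydrogens and has one carbon neighbour: C8 for C2, C3 for C4. The seven-membered ring runs S5, C2, C8, C10, C1, C3, C4 and back to S5. C8-C10 and C1-C3 are its two drawn double bonds, and C2-C8, C10-C1 and C3-C4 are drawn single. C8, C10 and C3 each bear one hydrogen. C1 bears none; its substituent is a pyridine ring, attached through a carbon separated from the ring nitrogen by one other carbon.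

Two bonds break, and both are at S5: C2-S5 breaks and C4-S5 breaks. S5 departs with its two oxygens as neutral sulfur dioxide, `O=S=O`, and the seven-membered ring is gone. C2-C8 rises to a double bond, C10-C1 rises to a double bond, and C3-C4 rises to a double bond. C8-C10 drops to a single bond, and C1-C3 drops to a single bond. What is new in the organic product, `[CH2:2]=[CH:8]/[CH:10]=[C:1](\[CH:3]=[CH2:4])c1cccnc1`, is an open chain of six carbons, with C2 and C4 as its methylene ends, now free of sulfur.

On geometries from B3LYP-D3(BJ)/def2-SVP throughout: electronic energies in the gas phase, with barriers from the reactant at its lowest located minimum.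

18.5 kcal/mol at B3LYP/def2-SVP, 20.1 kcal/mol at B3LYP-D3(BJ)/def2-SVP: this step's barrier moves by +1.6 kcal/mol between the two.

That move has a median of +1.6 kcal/mol in its class (109 steps computed alike) and runs from +0.8 kcal/mol to +1.8 kcal/mol in eight of ten: this step lies inside that span.

Take the barrier at B3LYP/def2-SVP of a next step computed alike and add the median of its class; the barrier at B3LYP-D3(BJ)/def2-SVP should lie within 0.8 kcal/mol of that: the sum lay that near in eight of ten or more of the steps counted.

If nothing is added, this step's barrier at B3LYP/def2-SVP is 1.6 kcal/mol off the one at B3LYP-D3(BJ)/def2-SVP; once the median is added the distance is 0.0 kcal/mol (the sum: 20.1 kcal/mol): within the allowance.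

This step is one of the 109 steps counted. On the same geometries the more reliable ωB97M-V/def2-TZVP gives this step a barrier of 37.2 kcal/mol.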